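The reactant side, as drawn, is one small chain: an aldehyde group joined to a carbon that carries a hydroxyl group and a hydroperoxy group. The product side shows a three-membered ring of two carbons and one oxygen, with the hydroperoxy group on the other carbon. The labelled reaction is `O[O:8][CH:6](O)[CH:2]=[O:7]>>O[O:8][CH:2]1[O:7][CH:6]1O`. C2-O8 forms, C6-O7 forms, and C6-O8 breaks.

In the order reactant end of the path, transition state, product end, the bonds that change have these Wiberg orders (IAO basis, at B3LYP-D3(BJ)/def2-SVP): C2-O8 0.03, 0.58, 0.95; C6-O7 0.06, 0.24, 0.88; C6-O8 0.97, 0.23, 0.04; C2-O7 1.95, 1.41, 0.97.

C6-O8 is the link between the hydroperoxy group and the carbon that also bears the hydroxyl group, while C6-O7 is the link that closes the ring from the aldehyde oxygen; in the calculation, of the bonds that form or break, C6-O8, which breaks, has come furthest at the transition state, 80% of its change in bond order, and C6-O7, which forms, least, 21%. Over the bonds that form or break (C2-O8, C6-O7 and C6-O8), and not over those that only change their order, the synchronicity at the transition state comes to 0.70; at 1 all of them would have gone through the same share of their change in bond order.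

Again reactant end, transition state, product end of the path: the labelled atoms' IAO charges, at B3LYP-D3(BJ)/def2-SVP, in e: C2 0.26, 0.28, 0.27; O7 -0.35, -0.55, -0.40; C6 0.24, 0.25, 0.23; O8 -0.23, -0.29, -0.23.

O7 is the oxygen of the aldehyde group in the reactant and the ring oxygen in the product, bonded to C2 throughout. The computed charges show that at the transition state O7 is more negative than at the reactant end of the path, by 0.20 e, and than at the product end, by 0.15 e. Signs left aside, there is more charge on the labelled atoms at the transition state than at the reactant end of the path or at the product end.

Reactant end of the path, transition state, product end: in that order, the sum of the Wiberg orders of the changing bonds that end at one atom: O7 (C6-O7 and C2-O7): 2.01, 1.65, 1.85, the transition state's the lowest of the three. Of every 100 labelled atoms, in the steps computed for this set as this one was, that have two or more changing bonds and are more negative at the transition state than at either end of the path, the sum of these bonds' orders is lowest at the transition state, by 0.10 or more against both ends, in 95, neither lowest nor highest by that much in 5, and highest in 0; O7 is one of the 95 with the lowest sum at the transition state.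

The reacting atoms C2, O7, C6 and O8 form a ring of four atoms at the transition state, and for the passage of the hydroperoxy group across it the calculation gives a barrier of 59.6 kcal/mol in electronic energy above the minimum at the reactant end of the path at ωB97M-V/def2-TZVP//B3LYP-D3(BJ)/def2-SVP in the gas phase.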